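What has to happen to the bonds in `CCC/[C:3](C)=[S+:6]/[O-:4].COC(=O)[CH:1]=[CH2:9]>>CCC[C@@:3]1(C)[S:6][O:4][CH2:9][C@H:1]1C(=O)OC`, and how high is the barrier for it?

Two bonds have to be made, C3-C1 and O4-C9, and none is broken outright. C3-S6 drops to a single bond, and C1-C9 drops to a single bond. S6-O4 is drawn as a single bond on both sides of the arrow.

Let us read the two partners in turn. In the left-hand structure, C3 carries a methyl group and a propyl group and is double-bonded to S6. S6 carries a formal positive charge and is bonded to O4, which carries a formal negative charge. That makes a chain of three atoms, C3, S6 and O4, with a carbon at one end and an oxygen at the other. In the second partner, C1 and C9 are joined by a double bond; C1 carries the methyl ester group, and C9 is the methylene end.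

Now lay one partner over the other. The two ends of the chain can meet the two ends of the double bond in two ways. The product as drawn has C3 joined to C1, the carbon with the ester group, and O4 joined to C9. Walk round the new ring: C3, S6, O4, C9, C1 and back to C3, so a five-membered ring closes, with S6 and O4 as neighbours in it. The product is drawn with no formal charges. C3 now bears four different groups, namely methyl, propyl, S6 and C1, and C1 bears hydrogen, the ester group, C3 and C9; the drawing gives a defined configuration at both.

These changes belong to the same step. At the saddle point the reacting atoms form a ring of five atoms, in an endo arrangement, with the ester carbonyl group s-trans to the C1-C9 double bond. How high does that saddle point stand, and how far does its barrier differ from one setting to the next?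

Each number in a solvent rests on single points at the gas-phase geometries, in electronic energy at B3LYP-D3(BJ)/def2-SVP, and is set against the gas phase; the barrier is counted from the complex of the two partners; up to 0.5 kcal/mol counts as about the same.

The calculation gives this step a barrier of 16.7 kcal/mol in the gas phase.

The conductor-like model raises the barrier by 0.8 kcal/mol in acetonitrile and raises it by 0.4 kcal/mol in toluene: the second counts as about the same as in the gas phase.

SMD raises the barrier by 0.3 kcal/mol in acetonitrile and leaves it unchanged to the tenth of a kcal/mol in toluene: both count as about the same as in the gas phase.

Which of the two continuum models is used, the conductor-like one or SMD, moves the barrier by no more than 0.5 kcal/mol for either solvent.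

Charges are IAO charges.

The labelled atoms are C3, the carbon with the methyl and propyl groups, then S6 and O4 of the chain, and C1 and C9 of the double bond; at them C3-C1 and O4-C9 form, and C3-S6 and C1-C9 drop to single bonds.

At the transition state the labelled atoms bear 0.48 e less charge, signs aside, than at the reactant end of the path.

Take 100 steps computed alike whose labelled atoms bear over 0.10 e less charge, signs aside, at the transition state: acetonitrile in the conductor-like model lowers the barrier in 31 of them, leaves it about the same in 35 and raises it in 34; this step is among the 34 with the higher barrier; in SMD acetonitrile leaves this step's barrier about the same. Oxidised sulfur needs a larger basis than def2-SVP. This step's gas-phase barrier is better taken from ωB97M-V/def2-TZVP, which on the same geometries gives 24.8 kcal/mol.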